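Look first at what sits around the reacting atoms in `[H]/N=[CH:1]/[N:2](C)[C:4](O)=[O:8]`. C1 is a carbon with one hydrogen, doubly bonded to an imine nitrogen and singly bonded to N2. N2 carries a methyl group and is also joined to C4. C4 bears a hydroxyl group and the doubly bonded oxygen O8. Now compare the product, `[H]/N=[CH:1]/[O:8]/[C:4](O)=[N:2]/C`. What has moved? The iminomethyl carbon C1 has gone from nitrogen to oxygen: C1-O8 forms and N2-C1 breaks. In the drawings, N2-C4 rises to a double bond and C4-O8 drops to a single bond. The reacting atoms C1, N2, C4 and O8 make a ring of four atoms at the transition state.

What would you say with the structures alone in front of you? A forecaster who saw no number tried this. The forecaster reasoned that a four-membered arrangement should be costly. It reasoned that the oxygen and nitrogen lone pairs would have to line up with C1 across a short distance, and that the delocalization between N2 and the carbonyl group would be largely given up on the way. The forecaster thought that the imine nitrogen on C1 should let this carbon take up electron density from the incoming oxygen, so that the cost should come out below that of a plain alkyl shift. The forecaster argued that the oxygen lone pair would have to reach C1 before the nitrogen could let go, so that C1-O8 was expected to change before N2-C1. It expected a single saddle with no intermediate. The forecaster judged that the product should lie above the reactant, so that the transition state should sit late.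

Now walk the path from the reactant end. Two conventions come before anything else: energies are given in electronic energy at B3LYP-D3(BJ)/def2-SVP in the gas phase, unless something else is named, and a barrier is counted from the minimum at the reactant end of the path, and by bond order is meant the Wiberg bond order in the IAO basis.

Where do C1 and O8 stand at the opening of the stretch? In the calculation, at 25% of the stretch of the path in which the bonds change the electronic energy at B3LYP-D3(BJ)/def2-SVP in the gas phase is 18.5 kcal/mol above the minimum at the reactant end of the path, with C1-O8 at 2.45 Å (bond order 0.02), N2-C1 at 1.44 Å (0.95).

Keep your eye on the same two bonds and go on to the top. How high is it? The computed path has a barrier in electronic energy above the minimum at the reactant end of the path at B3LYP-D3(BJ)/def2-SVP in the gas phase that comes to 62.9 kcal/mol. A single-point check on the same geometry yields a barrier in electronic energy above the minimum at the reactant end of the path at ωB97M-V/def2-TZVP//B3LYP-D3(BJ)/def2-SVP in the gas phase that comes to 61.2 kcal/mol. On the height, then: the blind forecast of 40.0 kcal/mol for the barrier in electronic energy above the minimum at the reactant end of the path at B3LYP-D3(BJ)/def2-SVP in the gas phase lies 22.9 kcal/mol under the calculated value.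

And where along the stretch is that top? The transition state lies at 67% of the stretch of the path in which the bonds change. The blind forecast that the transition state would be late does not hold: judged by how far the bond changes have come, the transition state is central.

Which of the two bonds goes before the other? For the two halfway marks the calculation finds that C1-O8 is half changed at 66% of the stretch of the path in which the bonds change, and that N2-C1 is half changed at 63% of that stretch. As for the sequence, the blind forecast that C1-O8 would change before N2-C1 along the path stays open: the calculation does not settle it.

Next look at the far end, where C1 sits on its new partner: at 99% of the stretch of the path in which the bonds change the electronic energy at B3LYP-D3(BJ)/def2-SVP in the gas phase is 39.7 kcal/mol above the minimum at the reactant end of the path, with C1-O8 at 1.41 Å (bond order 0.91), N2-C1 at 2.34 Å (0.04).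

One question is left, the form of the path as a whole: the blind forecast that the path would run in one stage holds: the path runs in one stage.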